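`C[Si](C)(C)[C:5](=[O:4])[CH:3]=[C:8]=[O:1].CO[C:9]#[CH:2]`

A trimethylsilyl group sits on C5, and C5 also carries the carbonyl oxygen O4. C5 is joined through C3 to C8, the central carbon of the ketene, and C8 carries O1. In the alkyne a methoxy group sits on C9, and C2 is the terminal carbon with its one hydrogen.

The step as drawn is `C[Si](C)(C)[C:5](=[O:4])[CH:3]=[C:8]=[O:1].CO[C:9]#[CH:2]>>CO[c:9]1[c:8](=[O:1])[cH:3][c:5]([Si](C)(C)C)[o:4][cH:2]1`. As drawn, from left to right, this step is a [4+2] cycloaddition of an alpha-oxoketene with an alkyne to a 4H-pyran-4-one. Two bonds form, O4-C2 and C8-C9. The drawn product holds a six-membered ring.

What should these groups do to the step? From the structures the forecaster reasoned that the methoxy group would push electron density onto C2. It reasoned that C2 would then be the nucleophilic end and C9 the electrophilic end. The forecaster judged C8 to be the strongly electrophilic site and O4 the nucleophilic terminus. Joining C8 to C9 and O4 to C2 would then pair electrophile with electrophile and nucleophile with nucleophile. The forecaster reasoned that this mismatch would deny the step a strong donor-acceptor interaction, and it expected a raised barrier for that reason. The ketene carbon C8 should still be the most reactive site, so C8-C9 should run ahead of O4-C2. With two mismatched bonds forming, the transition state should sit midway between reactant and product. The forecaster expected one continuous motion through a single transition state, with no intermediate.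

Now to the path, from the reactant end onward. Unless something else is named, an energy here is an electronic energy at B3LYP-D3(BJ)/def2-SVP in the gas phase, and a barrier is counted from the complex of the two partners. By bond order is meant the Wiberg bond order in the IAO basis.

Where does the transition state lie? The transition state lies at 32% of the stretch of the path in which the bonds change. On O4-C2 and C8-C9, at 32% of the stretch of the path in which the bonds change the electronic energy at B3LYP-D3(BJ)/def2-SVP in the gas phase is 22.1 kcal/mol above the complex of the two partners, with O4-C2 at 2.17 Å (bond order 0.22), C8-C9 at 2.16 Å (0.28). The blind forecast that the transition state would be central does not hold: the two forming bonds have made 23% of their change in bond order at the transition state, on average: by that measure (under 40% early, over 60% late) it is early; where it lies on the way, in per cent of the stretch, is another measure.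

How high is the climb? It comes out as a barrier of 28.2 kcal/mol in electronic energy above the complex of the two partners at ωB97M-V/def2-TZVP//B3LYP-D3(BJ)/def2-SVP in the gas phase. Beside it stands a barrier of 22.1 kcal/mol in electronic energy above the complex of the two partners at B3LYP-D3(BJ)/def2-SVP in the gas phase. The blind forecast of 22.0 kcal/mol for the barrier in electronic energy above the complex of the two partners at B3LYP-D3(BJ)/def2-SVP in the gas phase lies 0.1 kcal/mol under the calculated value and counts as a hit.

What of the sequence of the two forming bonds? C8-C9 is half changed at 47% of the stretch of the path in which the bonds change; O4-C2 is half changed at 54% of that stretch. The blind forecast that C8-C9 would change before O4-C2 along the path has the numbers leaning its way: they put C8-C9 ahead, though not by enough on every measure for a firm call.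

Then, on O4-C2 and C8-C9, at 96% of the stretch of the path in which the bonds change the electronic energy at B3LYP-D3(BJ)/def2-SVP in the gas phase is 37.1 kcal/mol below the complex of the two partners, with O4-C2 at 1.51 Å (bond order 0.97), C8-C9 at 1.53 Å (0.96). The point at 96% of that stretch is not the path's end: its energy stands 28.1 kcal/mol above the minimum at the product end of the path. The calculation gives a -65.2 kcal/mol reaction energy in electronic energy between the minima at the two ends of the path at B3LYP-D3(BJ)/def2-SVP in the gas phase.

And the shape of the path? The blind forecast that the path would run in one stage holds: the path has a single stage.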